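Start with what is drawn. The alkyne `[CH:3]#[C:8]Cc1ccccc1Cl` has two carbons in its triple bond, and they are not alike. C8 carries a methylene group linked to a benzene ring, with a chlorine on the ring carbon next to the point of attachment, while C3 carries a single hydrogen. The partner, nitrous oxide, `[N-:6]=[N+:9]=[O:7]`, is a chain of three atoms with N9 in the middle, flanked by the terminal nitrogen N6 and by O7. Either terminal atom of the chain can meet either alkyne carbon, so the same two molecules have two ways to close a ring.

One branch is the substituted carbon at oxygen path, `[N-:6]=[N+:9]=[O:7].Clc1ccccc1C[C:8]#[CH:3]>>Clc1ccccc1C[c:8]1[o:7][n:9][n:6][cH:3]1`: O7-C8 forms and N6-C3 forms, giving `Clc1ccccc1Cc1cnno1`. The other branch is the substituted carbon at nitrogen path, `[N-:6]=[N+:9]=[O:7].Clc1ccccc1C[C:8]#[CH:3]>>Clc1ccccc1C[c:8]1[n:6][n:9][o:7][cH:3]1`: O7-C3 forms and N6-C8 forms, giving `Clc1ccccc1C[c:8]1[cH:3][o:7][n:9][n:6]1`. Each product has a five-membered ring made of O7, N9, N6, C3 and C8. The benzyl arm stays on C8 and the hydrogen stays on C3, and the two rings differ in whether C8 sits next to O7 or next to N6.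

The forecaster reasoned that N6 would be the atom with the largest frontier amplitude. It reasoned that the main interaction should run from the occupied orbital of the alkyne into the empty orbital of the dipole. The forecaster thought that this occupied orbital would lean toward C3, so N6 should reach for C3. That pairing would leave O7 on C8. The forecaster argued that the small oxygen atom would take the substituted carbon at little cost. The forecaster expected that the substituted carbon at oxygen path would have the lower barrier.

Unless something else is named, an energy here is an electronic energy at ωB97M-V/def2-TZVP on geometries from B3LYP-D3(BJ)/def2-SVP in the gas phase and a barrier is counted from the separated molecules. On the barriers, the blind forecast that the substituted carbon at oxygen path would have the lower barrier does not hold: the barrier in electronic energy above the separated molecules at ωB97M-V/def2-TZVP//B3LYP-D3(BJ)/def2-SVP in the gas phase on the substituted carbon at oxygen path, 28.6 kcal/mol, and that on the substituted carbon at nitrogen path, 29.2 kcal/mol, are about the same.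

Now to the transition states. In each of them the reacting atoms form a ring of five atoms. Bond orders are Wiberg bond orders in the IAO basis, at B3LYP-D3(BJ)/def2-SVP. How far have the new bonds come? O7-C8 has covered 22% of the way to its product bond order at the transition state of the substituted carbon at oxygen path, and N6-C3 has covered 31% of the way to its product bond order. On the other branch, O7-C3 has covered 25% of the way to its product bond order at the transition state of the substituted carbon at nitrogen path, and N6-C8 has covered 29% of the way to its product bond order.

Set the two barriers against each other: the barrier in electronic energy above the separated molecules at ωB97M-V/def2-TZVP//B3LYP-D3(BJ)/def2-SVP in the gas phase of the substituted carbon at nitrogen path and that of the substituted carbon at oxygen path lie 0.6 kcal/mol apart, which counts as about the same. The substituted carbon at oxygen path and the substituted carbon at nitrogen path lie too close to name a winner.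

What separates the two transition states? Put the averages of the forming bonds side by side: the mean share of their change in bond order that the two forming bonds have made at the transition state of the substituted carbon at oxygen path, 26%, and that at the transition state of the substituted carbon at nitrogen path, 27%, are about the same. Synchronicity is the next thing to look at: the synchronicity at the transition state of the substituted carbon at oxygen path, 0.82, is smaller than that at the transition state of the substituted carbon at nitrogen path, 0.91. As for where on the path these saddle points stand, the transition state is early in both paths.

Turning to the two finished rings, the reaction energy in electronic energy between the separate, relaxed molecules of the two sides at ωB97M-V/def2-TZVP//B3LYP-D3(BJ)/def2-SVP in the gas phase on the substituted carbon at nitrogen path, -45.3 kcal/mol, is higher than that on the substituted carbon at oxygen path, -46.8 kcal/mol. A second look at the barriers closes the comparison: the barrier in electronic energy above the separated molecules at B3LYP-D3(BJ)/def2-SVP in the gas phase on the substituted carbon at oxygen path, 23.1 kcal/mol, and that on the substituted carbon at nitrogen path, 23.9 kcal/mol, are about the same.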